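I begin with the drawn structures. The sulfonyl azide is `CS(=O)(=O)[N:9]=[N+:2]=[N-:7]`. N9 carries the methanesulfonyl group, N2 stands in the middle of the nitrogen chain, and N7 is the terminal nitrogen, with no group on it. The other partner is the vinyl ketone `O=C(C1CC1)[CH:8]=[CH2:5]`. C8 carries the carbonyl group, and the carbonyl carbon in turn carries the cyclopropyl ring. C5 is a methylene end with no substituent.

That gives me two nitrogen ends and two carbon ends. Each nitrogen end must find a carbon end, and a ring of five atoms closes. There are two ways to pair them, and I write both out.

One pairing is `CS(=O)(=O)[N:9]=[N+:2]=[N-:7].O=C(C1CC1)[CH:8]=[CH2:5]>>CS(=O)(=O)[N:9]1[N:2]=[N:7][CH2:5][C@H:8]1C(=O)C1CC1`. Here N9-C8 forms and N7-C5 forms. The substituted carbon lands on the substituted nitrogen, and the product is `CS(=O)(=O)[N:9]1[N:2]=[N:7][CH2:5][C@H:8]1C(=O)C1CC1`. Its ring runs N9, N2, N7, C5, C8 and back to N9.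

The other pairing is `CS(=O)(=O)[N:9]=[N+:2]=[N-:7].O=C(C1CC1)[CH:8]=[CH2:5]>>CS(=O)(=O)[N:9]1[N:2]=[N:7][C@H:8](C(=O)C2CC2)[CH2:5]1`. Here N9-C5 forms and N7-C8 forms. The substituted carbon lands on the terminal nitrogen, and the product is `CS(=O)(=O)[N:9]1[CH2:5][C@@H:8](C(=O)C2CC2)[N:7]=[N:2]1`. Its ring runs N9, N2, N7, C8, C5 and back to N9.

The new bonds differ between the two pairings. The changes in the old bonds do not. On each path the carbon-carbon double bond drops to a single bond, and N9-N2 drops to a single bond. The cyclopropyl ring and the methanesulfonyl group stay as drawn.

Three things are open, then. How long is each new bond at the transition state? Which path has the lower barrier, and by how much? Do the two products lie at different energies? I take these one at a time.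

The two saddle points share a shape. On each path the reacting atoms form a ring of five atoms, and the arrangement is s-cis: the carbonyl group on C8 has its oxygen on the same side of its bond to C8 as the double bond between C8 and C5.

Now the lengths. I take the substituted carbon at substituted nitrogen path. At its saddle point, N9-C8 at the transition state of the substituted carbon at substituted nitrogen path, 2.19 Å, is longer than N7-C5, 2.02 Å. I turn to the substituted carbon at terminal nitrogen path. There, N7-C8 at the transition state of the substituted carbon at terminal nitrogen path, 2.28 Å, is longer than N9-C5, 2.02 Å.

How do the two saddle points stand in bond change? One note on the bonds: the bond orders are of Wiberg's kind, in the IAO basis, at B3LYP-D3(BJ)/def2-SVP. In the calculation, the two paths are about the same in the mean share of their change in bond order that the two forming bonds have made and the synchronicity, all at the transition state. As for the position on the path, the transition state is early in both paths.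

How high is each barrier? I note the setting, unless another is named: electronic energy, ωB97M-V/def2-TZVP//B3LYP-D3(BJ)/def2-SVP, the gas phase, with a barrier measured from the separated molecules. For the two barriers, going from the substituted carbon at substituted nitrogen path to the substituted carbon at terminal nitrogen path lowers the barrier in electronic energy above the separated molecules at ωB97M-V/def2-TZVP//B3LYP-D3(BJ)/def2-SVP in the gas phase by 2.0 kcal/mol, from 16.0 kcal/mol to 14.0 kcal/mol. The substituted carbon at terminal nitrogen path is favoured over the substituted carbon at substituted nitrogen path, of the paths computed.

Now the two products. The reaction energy in electronic energy between the separate, relaxed molecules of the two sides at ωB97M-V/def2-TZVP//B3LYP-D3(BJ)/def2-SVP in the gas phase on the substituted carbon at substituted nitrogen path, -29.8 kcal/mol, and that on the substituted carbon at terminal nitrogen path, -29.0 kcal/mol, are about the same.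

And how do the two barriers stand at the level of the geometries? The barrier in electronic energy above the separated molecules at B3LYP-D3(BJ)/def2-SVP in the gas phase on the substituted carbon at terminal nitrogen path, 6.6 kcal/mol, is lower than that on the substituted carbon at substituted nitrogen path, 8.1 kcal/mol.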